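A forecaster was shown the structures of this step and told which bonds change, at which level and in which medium the work was done, and what was being asked; it saw no number from the calculation, neither an energy, nor a length, nor a bond order. The step is drawn as `CCO[C@:8]12[C@H](S(C)(=O)=O)[C@@H](C)[C@H:2]([N:3]=[N:7]1)[N:6]=[N:9]2>>CCO[C:8]1=[N:7][N:3]=[CH:2][C@H](C)[C@H]1S(C)(=O)=O.[N:6]#[N:9]`. As drawn, from left to right, this step is a retro-Diels-Alder loss of dinitrogen from the bridged adduct of an azine and an alkene or allene.

In the reactant, C8 carries the ethoxy group and C2 carries a hydrogen atom. These two carbons are the bridgeheads of the bicycle. One bridge is the nitrogen-nitrogen double bond N3-N7, a second is the nitrogen-nitrogen double bond N9-N6, and the third is a pair of saturated carbons. Of that pair, the carbon next to C8 bears the methylsulfonyl group and the carbon next to C2 bears the methyl group. The drawing has C8-N9 and N6-C2 break, so N9 and N6 leave as dinitrogen, and N9-N6 rises to a triple bond. In the remaining ring, N3-N7 drops to a single bond, while C8-N7 and C2-N3 rise to double bonds. The organic product is a six-membered ring that keeps the ethoxy, methylsulfonyl and methyl groups.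

From the structures alone, the forecaster reasoned that a very stable small molecule would be released and that conjugation would be gained in the new ring, so the step should be strongly exothermic. It concluded that the transition state should come early. The forecaster expected the substituents to make the two breaking bonds unequal. The forecaster reasoned that the lone pairs of the ethoxy group would donate into the empty orbital developing at C8 as C8-N9 loosened. That bond should therefore be the longer of the two at the transition state. With only hydrogen and no such donor on C2, N6-C2 should be the shorter one. The forecaster judged that ethoxy donation and conjugation in the forming ring would lower the barrier, and it guessed one value for the barrier and one for each of the two lengths.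

The calculation takes up the same questions in turn. The setting, unless another is named: electronic energy, ωB97M-V/def2-TZVP//B3LYP-D3(BJ)/def2-SVP, the gas phase, with a barrier measured from the reactant at its lowest located minimum. The computed energy change of the whole step is a -42.5 kcal/mol reaction energy at ωB97M-V/def2-TZVP//B3LYP-D3(BJ)/def2-SVP in the gas phase, in electronic energy, between the separate, relaxed molecules of the two sides. For the climb to the saddle point, the calculation gives a barrier of 8.6 kcal/mol at ωB97M-V/def2-TZVP//B3LYP-D3(BJ)/def2-SVP in the gas phase, in electronic energy, above the reactant at its lowest located minimum. The blind forecast of 21.0 kcal/mol for the barrier in electronic energy above the reactant at its lowest located minimum at ωB97M-V/def2-TZVP//B3LYP-D3(BJ)/def2-SVP in the gas phase proved 12.4 kcal/mol too high.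

The saddle point has a single imaginary frequency of 462i cm-1, and the path runs in one stage. Of the stretching of the two breaking bonds in the imaginary mode, C8-N9 makes up 53%, and of the stretching of the two breaking bonds in the imaginary mode, N6-C2 makes up 47%. The starting geometry comes next: the reactant has C8-N9 at 1.50 Å at the reactant end of the path and N6-C2 at 1.48 Å. Passing to the saddle point, the optimised structure has C8-N9 at 1.82 Å at the transition state. The forecast of 2.25 Å for C8-N9 proved 0.43 Å too long. The partner bond appears as N6-C2 at 1.68 Å. The forecast of 2.05 Å for N6-C2 proved 0.37 Å too long. Set side by side, N6-C2 at the transition state, 1.68 Å, is shorter than C8-N9, 1.82 Å.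

How far have the bonds come? By bond order is meant the Wiberg bond order in the IAO basis, by charge the IAO charge, at B3LYP-D3(BJ)/def2-SVP. The saddle point carries C8-N9 with a bond order of 0.54 at the transition state and N6-C2 with a bond order of 0.70. Around the ring it carries C8-N7 with a bond order of 1.20, C2-N3 with a bond order of 1.19 and N3-N7 with a bond order of 1.59. The departing pair of nitrogen atoms shows N9-N6 with a bond order of 2.25. Measured against the whole path, C8-N9 has made 41% of its change in bond order, and N6-C2 has made 29% of its change in bond order. The structure also has a synchronicity of 0.82 at the transition state. On average the two breaking bonds stand at 35% of their change in bond order at the transition state. The blind forecast that the transition state would be early holds: the saddle point is early.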